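I begin with the drawing: `CCC(=O)[N-:8][N+:5](C)=[CH2:1].CO[CH:3]=[CH2:4]>>CCC(=O)[N:8]1[N:5](C)[CH2:1][CH2:4][C@H:3]1OC`. On the left, N8 carries a negative charge and the propanoyl group. Its neighbour N5 carries a positive charge and a methyl group. N5 is double-bonded to C1, a methylene end. In the other molecule, C3 bears a methoxy group and one hydrogen. C3 is double-bonded to C4, a second methylene end. Now the right side. C1 is bonded to C4 there, and N8 is bonded to C3. So two bonds form: C1-C4 and N8-C3. C1-N5 drops to a single bond. C4-C3 drops to a single bond. The product has a ring of five atoms: N8, N5, C1, C4 and C3. The methoxy group stays on C3, the propanoyl group on N8, the methyl group on N5.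

The step drawn here, read from left to right, is a 1,3-dipolar cycloaddition of an azomethine imine to an alkene.

I follow one saddle point, and its shape is endo. Its structure and the minima on both sides were optimised at B3LYP-D3(BJ)/def2-SVP in gas phase. The other two levels, B3LYP/6-31G(d) and ωB97M-V/def2-TZVP, are single points on those structures. That gives me my questions. How high is the barrier at the level of the geometry? How far does the number shift at each of the other two levels? And what is the reaction energy at each level?

Energies are given in electronic energy at B3LYP-D3(BJ)/def2-SVP in the gas phase and a barrier is counted from the separated molecules, unless something else is named.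

I take the shifts one level at a time, starting from the level of the geometry. As computed, in electronic energy in the gas phase, the change from B3LYP-D3(BJ)/def2-SVP to B3LYP/6-31G(d)//B3LYP-D3(BJ)/def2-SVP raises the barrier, counted from the separated molecules, by 8.9 kcal/mol. For the second single point, in electronic energy in the gas phase, the change from B3LYP-D3(BJ)/def2-SVP to ωB97M-V/def2-TZVP//B3LYP-D3(BJ)/def2-SVP raises the barrier, counted from the separated molecules, by 5.7 kcal/mol.

Now I want the barriers themselves, in the same order of levels. In the calculation, keeping the structures of the saddle point and of the minima on both sides as B3LYP-D3(BJ)/def2-SVP gave them, the barrier in electronic energy above the separated molecules in the gas phase is 2.1 kcal/mol at B3LYP-D3(BJ)/def2-SVP, 11.0 kcal/mol at B3LYP/6-31G(d) and 7.8 kcal/mol at ωB97M-V/def2-TZVP.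

Now the product side of the step. The calculation finds a -49.4 kcal/mol reaction energy at B3LYP-D3(BJ)/def2-SVP in the gas phase, in electronic energy, between the separate, relaxed molecules of the two sides. The next level in my order gives a -41.7 kcal/mol reaction energy at B3LYP/6-31G(d)//B3LYP-D3(BJ)/def2-SVP in the gas phase, in electronic energy, between the separate, relaxed molecules of the two sides. The remaining level brings a -51.9 kcal/mol reaction energy at ωB97M-V/def2-TZVP//B3LYP-D3(BJ)/def2-SVP in the gas phase, in electronic energy, between the separate, relaxed molecules of the two sides.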